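`Fc1c(F)c(F)c(/[CH:8]=[S+:4]/[O-:2])c(F)c1F.CS[CH:7]=[CH2:6]>>CS[C@H:7]1[C@H:8](c2c(F)c(F)c(F)c(F)c2F)[S:4][O:2][CH2:6]1`

`Clc1cccc(/[CH:8]=[S+:4]/[O-:2])c1.CS[CH:7]=[CH2:6]>>CS[C@@H:7]1[C@@H:8](c2cccc(Cl)c2)[S:4][O:2][CH2:6]1`

As drawn, from left to right, either reaction is a 1,3-dipolar cycloaddition of a sulfine (a thiocarbonyl oxide) to an alkene.

The single change between the two structures is the aryl group on C8: a pentafluorophenyl ring in the pentafluorophenyl member, a 3-chlorophenyl ring in the 3-chlorophenyl member. The pentafluorophenyl ring carries fluorine on all five carbons that have no bond to C8. The 3-chlorophenyl ring has one chlorine atom, at the meta position relative to the ring carbon bonded to C8. In each member the dipole is a sulfine with the chain C8, S4, O2: C8 is doubly bonded to S4 and bears one hydrogen besides the aryl group, S4 carries a formal positive charge, and O2, singly bonded to S4, carries a formal negative charge. The alkene is the same molecule in both members, with C7 doubly bonded to C6, a methylthio group on C7 and a terminal methylene at C6. Two bonds form in both reactions: C8-C7 and O2-C6. As drawn, no bond breaks. C8-S4 drops to a single bond, and C7-C6 drops to a single bond. The changed aryl group sits directly on C8, an atom that gains a bond, and the halogen atoms stand on the ring beyond it. Each product is a saturated five-membered ring, closed through C8, S4, O2, C6 and C7, with sulfur and oxygen as neighbours and no formal charges. The aryl group stands on C8, next to the methylthio group on C7, and C6 is a ring methylene bonded to O2.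

No structure is optimised anew for either level: the geometries are those of B3LYP-D3(BJ)/def2-SVP; two barriers that lie 1.0 kcal/mol or less apart count as too close to call; the kind of energy and the medium stay the same throughout: electronic energy, in the gas phase; either member's barrier starts from the separated molecules. The members are compared by their exo transition states, and the endo ones are left out.

The barriers at B3LYP/def2-SVP are 21.3 kcal/mol for the pentafluorophenyl member and 19.3 kcal/mol for the 3-chlorophenyl member: the 3-chlorophenyl member has the lower one, by 2.0 kcal/mol.

The pentafluorophenyl member comes to a barrier of 11.0 kcal/mol at B3LYP-D3(BJ)/def2-SVP, the 3-chlorophenyl member to one of 9.2 kcal/mol, a gap of 1.8 kcal/mol with the 3-chlorophenyl member as the lower.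

The pentafluorophenyl member's barrier moves by -10.3 kcal/mol from B3LYP/def2-SVP to B3LYP-D3(BJ)/def2-SVP, the 3-chlorophenyl member's by -10.1 kcal/mol; the gap, the 3-chlorophenyl member's barrier less the pentafluorophenyl member's, goes from -2.0 kcal/mol to -1.8 kcal/mol: a move of 0.2 kcal/mol.

For the 436 pairs counted in this class, which 356 reactions make up, a gap moves by 0.6 kcal/mol in the median where a barrier moves by 10.2 kcal/mol (sizes alone), and by 1.1 kcal/mol or less in eight pairs of ten; counted over the 280 pairs whose gap is called at B3LYP/def2-SVP: the same order at B3LYP-D3(BJ)/def2-SVP in 250, the other order in none, too close to call in 30; this pair is one of those counted.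

Where a further pair of the class comes in, the gap at B3LYP-D3(BJ)/def2-SVP is usually found within 1.1 kcal/mol of the gap at B3LYP/def2-SVP; the barriers themselves move at least twice as far: 10.2 kcal/mol in the median against 0.6 kcal/mol; these numbers are on the change of level alone, not on how true either level is.

With 0.2 kcal/mol, the move of this pair's gap lies within the 1.1 kcal/mol that eight of ten keep; and the order stands: the lower barrier is the 3-chlorophenyl member's at B3LYP/def2-SVP and at B3LYP-D3(BJ)/def2-SVP.

How often such an estimate holds was counted on some computed cases of the class; for further cases it may hold less often.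

Oxidised sulfur needs a larger basis than def2-SVP. With the geometries unchanged, a better level, ωB97M-V/def2-TZVP, gives barriers of 22.6 kcal/mol for the pentafluorophenyl member and 21.3 kcal/mol for the 3-chlorophenyl member.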